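`C=[CH:6][C:3](O)(O)[NH:2][CH:9]=O`

At the saddle point of this reaction, the reacting atoms C3, N2, C9 and C6 form a ring of four atoms: `C=[CH:6][C:3](O)(O)[NH:2][CH:9]=O>>O[C:3](O)=[NH:2].C=[CH:6][CH:9]=O`. This step is classed by the bonds that change in it: a carbon-carbon bond forms, a carbon-carbon bond breaks, a carbon-nitrogen bond breaks and a carbon-nitrogen single bond becomes a double bond; the other members are steps that start from one molecule, taken from two public data sets and computed anew, that share this pattern. For the class it counts which bonds change and which of them share an atom, nothing else in the molecule; no member has more than 10 non-hydrogen atoms. The reactant is a single open chain: a methylene end, C6, C3, N2, C9 and a terminal oxygen. C6 is the inner carbon of the vinyl group, with one hydrogen on it. C3 carries two hydroxyl groups and has its other two bonds to C6 and N2, so it bears no hydrogen. N2 carries one hydrogen and lies between C3 and C9. C9 is a formyl carbon, with one hydrogen and a double bond to oxygen. Between these atoms C3-C6 breaks and N2-C9 breaks, C9-C6 forms as the new carbon-carbon bond, and C3-N2 rises to a double bond. The one molecule gives two. One product has the new double bond C3-N2, with C3 bearing two hydroxyl groups and N2 bearing one hydrogen. The other has the new bond C9-C6, with C9 bearing the vinyl group, one hydrogen and the double bond to oxygen. In this class one molecule passes through the saddle point; level, geometries and harmonic frequencies: B3LYP-D3(BJ)/def2-SVP, gas phase; both barriers count from the minimum at the reactant end of the path. To the electronic barrier is added the change in zero-point energy, the energy that a molecule's vibrations keep even at absolute zero. -2.2 kcal/mol: that is the correction of this step, whose barrier is 76.6 kcal/mol in electronic energy and 74.4 kcal/mol with zero-point energy. 151 of this class's steps give a median correction of -3.2 kcal/mol; their middle four fifths span -4.2 kcal/mol to -2.4 kcal/mol; the step told here lies over that range. Taking 3.2 kcal/mol off the electronic barrier of each of these steps gave the one with zero-point energy to within 1.0 kcal/mol in at least four cases in five: the margin to keep. What the median correction gives here, 73.4 kcal/mol, misses the computed 74.4 kcal/mol by 1.0 kcal/mol: inside the margin; the margin is the longer of that range's two sides from the median, so a step beyond the end nearer the median can still lie inside it.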